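Question: in which orientation does `[CH:5]#[C:3]OC` add to `[CH2:9]=[N+:8]([O-:6])CC(=O)OC` in the calculation, and what separates the two transition states?

The ring in which the bonds change has five atoms at the transition state: C9, N8 and O6 of `COC(=O)C[N+:8](=[CH2:9])[O-:6]`, and C3 and C5 of `CO[C:3]#[CH:5]`. Here N8 carries the side chain with the ester group, the methylene end C9 and the oxygen O6, with a formal positive charge on N8 and a formal negative charge on O6. In the other molecule C3 bears the methoxy group, C5 bears hydrogen, and a triple bond joins the two. C9 and O6 are the two atoms that take up new bonds, and each can pair with either alkyne carbon. That gives a fork with two paths.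

On the substituted carbon at carbon path, C9-C3 and O6-C5 form, as in `COC(=O)C[N+:8](=[CH2:9])[O-:6].CO[C:3]#[CH:5]>>COC(=O)C[N:8]1[CH2:9][C:3](OC)=[CH:5][O:6]1`. On the substituted carbon at oxygen path, C9-C5 and O6-C3 form, as in `COC(=O)C[N+:8](=[CH2:9])[O-:6].CO[C:3]#[CH:5]>>COC(=O)C[N:8]1[CH2:9][CH:5]=[C:3](OC)[O:6]1`. On both paths C9-N8 drops to a single bond and C3-C5 drops to a double bond. The names of the paths say where the methoxy-bearing carbon C3 ends up: bonded to C9 or bonded to O6.

Three things are open. How long are the forming bonds at each transition state? What barrier does each path have? And what separates the two saddle points?

The saddle point that pairs C9 with C3 and O6 with C5 has lengths of 2.15 Å for C9-C3 and 2.26 Å for O6-C5 at the transition state of the substituted carbon at carbon path. The saddle point that pairs C9 with C5 and O6 with C3 has lengths of 2.21 Å for C9-C5 and 2.29 Å for O6-C3 at the transition state of the substituted carbon at oxygen path.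

Now the heights of these two saddle points. Barriers are counted from the separated molecules; unless something else is named they are given in electronic energy, in the gas phase, at ωB97M-V/def2-TZVP//B3LYP-D3(BJ)/def2-SVP. In the calculation, from the substituted carbon at oxygen path to the substituted carbon at carbon path the barrier in electronic energy above the separated molecules at ωB97M-V/def2-TZVP//B3LYP-D3(BJ)/def2-SVP in the gas phase goes up by 3.5 kcal/mol, from 8.7 kcal/mol to 12.2 kcal/mol. On the question set at the start, the substituted carbon at oxygen path is favoured over the substituted carbon at carbon path, of the paths computed.

What separates the two saddle points? Bond orders can speak to that, and bond orders are Wiberg bond orders in the IAO basis, at B3LYP-D3(BJ)/def2-SVP. For the place of both saddle points along the reaction, the transition state is early in both paths. Side by side, the two paths are about the same in the mean share of their change in bond order that the two forming bonds have made and the synchronicity, all at the transition state.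

What differs is the drawn product. In `COC(=O)C[N:8]1[CH2:9][C:3](OC)=[CH:5][O:6]1` C3 with its methoxy group is bonded to C9, and C5 is bonded to O6. In `COC(=O)C[N:8]1[CH2:9][CH:5]=[C:3](OC)[O:6]1` C3 with its methoxy group is bonded to O6, and C5 is bonded to C9. Each is a five-membered ring in which N8 and O6 stay bonded. What reaction energy does each pairing have? Computed for both pairings, the reaction energy in electronic energy between the separate, relaxed molecules of the two sides at ωB97M-V/def2-TZVP//B3LYP-D3(BJ)/def2-SVP in the gas phase on the substituted carbon at carbon path, -57.2 kcal/mol, is higher than that on the substituted carbon at oxygen path, -64.0 kcal/mol.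

A further pair of barriers stands beside these: the barrier in electronic energy above the separated molecules at B3LYP-D3(BJ)/def2-SVP in the gas phase on the substituted carbon at oxygen path, 2.5 kcal/mol, is lower than that on the substituted carbon at carbon path, 6.9 kcal/mol.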